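`CC(=O)[C:8]#[N+:9][O-:5].C[C:3]#[C:2]C=O`

Start with the ring of five reacting atoms at the saddle point, C8, N9, O5, C3 and C2, and find each of them in the reaction as drawn: `CC(=O)[C:8]#[N+:9][O-:5].C[C:3]#[C:2]C=O>>CC(=O)[c:8]1[n:9][o:5][c:3](C)[c:2]1C=O`.

The step drawn here, read from left to right, is a 1,3-dipolar cycloaddition of a nitrile oxide to an alkyne.

What do you have on the left? The first molecule, `CC(=O)[C:8]#[N+:9][O-:5]`, has the reacting chain C8, N9, O5. C8 is joined to N9 by a triple bond, N9 carries a formal positive charge, and O5, singly bonded to N9, carries a formal negative charge. What else sits on C8? An acetyl group, attached through its carbonyl carbon, and C8 bears no hydrogen.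

The second molecule, `C[C:3]#[C:2]C=O`, is an alkyne with C2 and C3 joined by a triple bond. C3 bears a methyl group and C2 bears a formyl group, and neither of these two carbons carries a hydrogen.

Which end of the chain meets which end of the alkyne? As drawn, C8 meets C2 and O5 meets C3. Two bonds form, then: C8-C2 and O5-C3. And what becomes of the two triple bonds? Write the product ring with alternating bonds, and you see that C8-N9 drops to a double bond and C2-C3 drops to a double bond. The acetyl and formyl carbonyl groups are drawn the same on both sides.

The product, `CC(=O)[c:8]1[n:9][o:5][c:3](C)[c:2]1C=O`, is a new five-membered isoxazole ring, with no formal charges as drawn, in which C8 bears the acetyl group, C2 the formyl group and C3 the methyl group.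

Both barriers count from the separated molecules, at B3LYP-D3(BJ)/def2-SVP, with geometries and harmonic frequencies of that level, as ideal gases at 298.15 K and 1 atm each; in this class two molecules meet at the saddle point. From electronic to Gibbs free energy a barrier adds three changes: zero-point energy, thermal enthalpy, and entropy times minus the temperature. 7.4 kcal/mol in electronic energy, 20.9 kcal/mol in free energy: a correction of +13.5 kcal/mol. The entropy term alone comes to +13.2 kcal/mol: at the saddle point two molecules move as one unit, and free motion has turned into vibration. In the 118 reactions counted for this class the median correction is +13.4 kcal/mol, four in five from +11.8 kcal/mol to +15.2 kcal/mol; here it lies inside that range. Adding 13.4 kcal/mol to the electronic barrier of each of these reactions gave the one in free energy to within 1.8 kcal/mol in at least four cases in five: the margin to keep. Here: 20.8 kcal/mol by the sum, 20.9 kcal/mol by the calculation: 0.1 kcal/mol apart, inside the margin.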